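The forecaster had the two drawn structures, the list of bonds that change, and the name of the method and the medium; it had no geometry of the saddle point and no energy of any kind. The reactant is `N=[C:1]=[CH:5][CH:3](O)[C:2](N)=O` and the product is `[H]/N=[C:1]([C:2](N)=O)\[CH:5]=[CH:3]/O`. In the reactant C2, the carbon of the amide group, is bonded to C3, which also bears the hydroxyl group. C3 is bonded to C5, and C5 is doubly bonded to C1, which in turn is doubly bonded to nitrogen. In the product the amide carbon is attached to C1. Between the two pictures C2-C3 breaks and C2-C1 forms. C1-C5 drops to a single bond and C3-C5 rises to a double bond. No hydrogen changes its place. The four reacting atoms C1, C5, C3 and C2 make up a ring of four at the transition state.

From these structures the forecaster pictured a single shift in which C2 would bridge C3 and C1. It reasoned that a four-membered arrangement should be costly and that C1 should be poorly placed for the new bond. The forecaster argued that the carbonyl group on the migrating carbon should ease the shift compared with that of a plain alkyl group. It thought that the hydroxyl group would support positive character on C3 and that the nitrogen would take up negative character at C1, so the barrier was expected to come down further. The forecaster judged that the product would gain from conjugation and that the step should release energy. It expected C2-C3 to be stretched but not gone at the transition state, and it expected C2-C1 to be long there. The position of the transition state was guessed as central.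

The geometry of the saddle point comes first. The calculation gives lengths of 2.23 Å for C2-C3 and 2.02 Å for C2-C1 at the transition state. For the electronic description a convention is needed: the bond orders are of Wiberg's kind, in the IAO basis and the charges are IAO charges, at B3LYP-D3(BJ)/def2-SVP on the data set's geometries. At the saddle point the calculation gives a C2-C3 bond order of 0.31 at the transition state and a C2-C1 bond order of 0.41. On the share of change in each: C2-C3 has made 67% of its change in bond order, and C2-C1 has made 44% of its change in bond order. For the pair as a whole, the two forming and breaking bonds have made 56% of their change in bond order on average. The two bonds of the carbon chain show a C1-C5 bond order of 1.48 and a C3-C5 bond order of 1.26. The charges on the three carbon atoms of the shift are 0.30 e on C2, 0.18 e on C1 and 0.14 e on C3.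

The energies need their convention as well: barriers are counted from the reactant as the data set optimised it on its own; unless something else is named they are given in electronic energy, in the gas phase, at B3LYP-D3/TZVP. The saddle point and the energies, at B3LYP-D3/TZVP, come from the RGD1 data set, which assigned the saddle point to this reaction with a trained classifier and reports no path followed from it at a DFT level; ours, on the data set's geometries, are the bond orders and charges, at B3LYP-D3(BJ)/def2-SVP. The data set lists this step in the opposite direction: the side told here as the reactant is the one that it lists as the product, and the barrier told here is counted from the data set's own energies of the saddle point and of that side. For the step as told here the calculation gives a barrier in electronic energy at B3LYP-D3/TZVP in the gas phase (above the reactant as the data set optimised it on its own) that comes to 75.8 kcal/mol. Between the two sides it gives a -5.8 kcal/mol reaction energy in electronic energy at B3LYP-D3/TZVP in the gas phase (between the molecules of the two sides, each as the data set optimised it on its own). For the way back it gives a reverse barrier in electronic energy at B3LYP-D3/TZVP in the gas phase (above the product as the data set optimised it on its own) that comes to 81.7 kcal/mol.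

The verdicts can now be taken item by item. On the breaking bond: the blind forecast of 2.00 Å for C2-C3 at the transition state came out 0.23 Å too short. On the forming bond: the forecast of 2.10 Å for C2-C1 came out 0.08 Å too long, which counts as a hit. On the position of the saddle point: the blind forecast that the transition state would be central holds: the saddle point is central. On the height of the barrier: the blind forecast of 40.0 kcal/mol for the barrier in electronic energy at B3LYP-D3/TZVP in the gas phase (above the reactant as the data set optimised it on its own) came out 35.8 kcal/mol too low.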